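`[Rh+2:5]<-1<-2<-3<-4(<-[n:1]5c(-c6ccc7c([cH:4]6)cccc7)ccc6C(C(OC)=CC(c56)=O)=O)([O:6]C(C(C)(C)C)=[O:3])<-[cH]5[cH]4[cH]3[cH]1[cH-]52`

The organic partner is a quinoline quinone with a methoxy group on its quinone ring and a naphthyl group on the carbon beside N1, and it sits on Rh5 through N1: `[Rh+2:5]<-1<-2<-3<-4(<-[n:1]5c(-c6ccc7c([cH:4]6)cccc7)ccc6C(C(OC)=CC(c56)=O)=O)([O:6]C(C(C)(C)C)=[O:3])<-[cH]5[cH]4[cH]3[cH]1[cH-]52>>[Rh+2:5]<-1<-2<-3<-45(<-[n:1]6c7C(C=C(C(c7ccc6-c6[c:4]5c5c(cccc5)cc6)=O)OC)=O)(<-[cH]5[cH]1[cH]2[cH-]4[cH]35)<-[O:6]=C([OH:3])C(C)(C)C`

In kind, the step is a metalation of an aromatic carbon by rhodium, with the proton passed to a bound carboxylate. The ligands on Rh5 at the start include cyclopentadienyl and pivalate. Behind both energies and geometries stands OrbMol v2, a neural network potential. The drawing omits it, but at the start C4 is in contact with Rh5. H4 sits on C4, the ring carbon of the naphthyl group beside its point of attachment, and O3 is the pivalate oxygen that stands free of the metal, while O6 is the one held on Rh5. As drawn, Rh5-C4 and H4-O3 form, and C4-H4 breaks. The whole bears a single positive charge in all, and the counterion was left out.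

The forecaster had the drawing, the type of step and a note on the start, and no number. It took the metal for a strongly electrophilic cationic centre, with a bare cyclopentadienyl ring offering no methyl groups to donate and a nitrogen, drained by the quinone, donating only weakly. With pivalate already held through O6, O3 free to swing toward H4 and C4 already touching Rh5, it reasoned that the cost of reorganisation had largely been paid and that the barrier would measure mainly the final proton transfer. It counted the electron-rich alpha position of the naphthalene and a good internal base in favour, set them against some strain from the peri hydrogen and the twist into the metallacycle plane, and settled on a modest barrier. For the overall energy it weighed the new Rh5-C4 and H4-O3 bonds and the new metallacycle against an anionic carboxylate turning into a weakly held neutral acid, judged that these nearly cancelled, and leaned slightly downhill. It pictured a saddle point late in metal-carbon bonding, with Rh5-C4 almost formed, C4-H4 clearly stretched and the hydrogen shared with O3.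

OrbMol v2 aims to copy ωB97M-V/def2-TZVPD, and a small network trained at this level on similar steps corrected its electronic energies. Electronic energies hold no zero-point energy, while a hydrogen moves in this step. The scale is gas-phase electronic energy, from the starting minimum. The calculation places a saddle point 8.6 kcal/mol above the start. One starting conformer stands behind the barrier. Opening the carboxylate chelate comes before this step and is not in the barrier. For the barrier the guess stood at 8.0 kcal/mol, 0.6 kcal/mol too low. Counted from the start, the final form is 10.4 kcal/mol lower. The second minimum sits behind a return barrier of 19.0 kcal/mol. On end minus start the forecaster gave -4.0 kcal/mol, which is 6.4 kcal/mol too high.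

The geometry begins with the new bond to the metal. Rh5-C4 is 2.45 Å in the first minimum, 2.19 Å at the saddle point and 2.02 Å in the second minimum. On Rh5-C4 in the transition structure the forecaster gave 2.18 Å, which is 0.01 Å too short. The path of the proton comes next. C4-H4 moves from 1.08 Å in the first minimum to 1.29 Å at the transition state. The guess for C4-H4 at the saddle, 1.33 Å, came out 0.04 Å too long. H4-O3 runs from 1.35 Å at the saddle to 0.98 Å in the second minimum. The angle C4-H4-O3 is 169° at the saddle point. In the final form the pivalic acid stays on Rh5 through O6, with the former H4 now on O3, and N1 and C4 complete a metallacycle with Rh5. Rh5-O6 runs from 2.04 Å in the first minimum to 2.07 Å at the transition state and to 2.13 Å in the second minimum. Rh5-N1 is 2.13 Å in the first minimum, 2.16 Å in the transition structure and 2.13 Å in the second minimum. The angle N1-Rh5-C4 is 78° at the saddle and 79° in the second minimum. Only this one step of the cycle was calculated.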